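Question: which bonds change in the step `[CH:9]#[N+:5][S-:1].Cc1cccc([C:3](C)=[O:7])c1>>Cc1cccc([C@:3]2(C)[S:1][N:5]=[CH:9][O:7]2)c1`, how far has each come at the transition state, and how high is its barrier?

C3 is the carbonyl carbon: it carries a methyl group and a benzene ring, and that ring bears a second methyl group in the meta position. O7 is the carbonyl oxygen, and it bears nothing else. In the other molecule, S1 carries a formal negative charge and is bonded to N5, which carries a formal positive charge and is triple-bonded to C9, and C9 bears one hydrogen. As drawn, from left to right, this step is a 1,3-dipolar cycloaddition of a nitrile sulfide to a carbonyl group. Partner A is `[CH:9]#[N+:5][S-:1]`, which bears S1, N5 and C9, and partner B is `C[C:3](=[O:7])c1cccc(C)c1`, which bears C3 and O7.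

The product `Cc1cccc([C@@:3]2(C)[O:7][CH:9]=[N:5][S:1]2)c1` holds a five-membered ring. On the way there C9-O7 forms and S1-C3 forms. O7-C3 drops to a single bond, and C9-N5 is drawn triple on the left and double on the right. S1 and C9 are the two ends of partner A, while C3 and O7 are neighbours in partner B. C3 ends up with four different substituents: S1, O7, the methyl group and the benzene ring.

Does the path stop at an intermediate on the way to the ring? The path runs in one stage. The bond orders are of Wiberg's kind, in the IAO basis, at B3LYP-D3(BJ)/def2-SVP. How long are the two new bonds at the saddle point, and how far has each come? The optimised transition state has C9-O7 at 1.88 Å and S1-C3 at 2.79 Å at the transition state. The path ends with a C9-O7 distance of 1.36 Å at the product end of the path and an S1-C3 distance of 1.90 Å. Back at the transition state, the new bonds carry C9-O7 with a bond order of 0.37 at the transition state and S1-C3 with a bond order of 0.25. The old multiple bonds stand at C9-N5 with a bond order of 2.25 and O7-C3 with a bond order of 1.49. For the forming bonds, C9-O7 stands at 35% of its change in bond order, and S1-C3 stands at 28% of its change in bond order. On average the two forming bonds stand at 31% of their change in bond order, with a synchronicity of 0.90 at the transition state. Where between the two ends does that place the saddle point? This is an early transition state.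

How high is the climb to it? Unless something else is named, an energy here is a free energy (harmonic, 1 atm) at ωB97M-V/def2-TZVP on geometries from B3LYP-D3(BJ)/def2-SVP in the gas phase, and a barrier is counted from the complex of the two partners. For this step the calculation gives a barrier in free energy (harmonic, 1 atm) above the complex of the two partners at ωB97M-V/def2-TZVP//B3LYP-D3(BJ)/def2-SVP in the gas phase that comes to 18.8 kcal/mol.

Which pair of frontier orbitals lies closer in energy across the two partners? The gap from the HOMO of partner A to the LUMO of partner B at B3LYP-D3(BJ)/def2-SVP, 4.6 eV, is smaller than the gap from the HOMO of partner B to the LUMO of partner A at B3LYP-D3(BJ)/def2-SVP, 6.2 eV. What does it cost to bend each partner into its shape at the saddle point? The electronic distortion energy of partner B at B3LYP-D3(BJ)/def2-SVP in the gas phase, 5.0 kcal/mol, is smaller than that of partner A, 17.6 kcal/mol. The 17.6 kcal/mol of electronic energy to distort partner A, the 5.0 kcal/mol of electronic energy to distort partner B and the electronic interaction energy of -17.3 kcal/mol between them add up to the barrier of 5.3 kcal/mol in electronic energy above the separated molecules at B3LYP-D3(BJ)/def2-SVP in the gas phase.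

Where does the step end? It ends at the ring, with a -24.6 kcal/mol reaction energy in free energy (harmonic, 1 atm) between the minima at the two ends of the path at ωB97M-V/def2-TZVP//B3LYP-D3(BJ)/def2-SVP in the gas phase.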